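Let us put the step on the board and look at it: `CC[C:8]#[N+:3][O-:9].C[C:1]#[C:2]Br>>CC[c:8]1[n:3][o:9][c:1](C)[c:2]1Br`. On the left, C8 carries an ethyl group and is bonded to N3, which bears a formal positive charge. O9 is bonded to N3 and bears a formal negative charge. On the other molecule, C1 carries a methyl group and C2 carries the bromine. The step drawn here, read from left to right, is a 1,3-dipolar cycloaddition of a nitrile oxide to an alkyne. Two bonds must form, C8-C2 and O9-C1. They close a five-membered ring of C8, N3, O9, C1 and C2, with the ethyl group on C8, the bromine on C2 and the methyl group on C1.

What would a forecaster make of this from the structures alone? The forecaster mistook C8 for the nucleophilic end of the dipole and O9 for the electrophilic end, whereas in a nitrile oxide the oxygen is the nucleophilic end and the carbon the electrophilic one. On that mistaken premise, the forecaster judged the pairing of C8 with C2 and of O9 with C1 to be a reasonable electronic match. It expected the bromine on C2 to hinder the forming bond somewhat. It thought that an alkyne with substituents at both ends would be a little less willing than a terminal one. A barrier a bit above that of a bare alkyne was therefore expected.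

For the far side of the barrier, the forecaster expected a large release of energy. The forecaster reasoned that two pi bonds would be traded for two new sigma bonds and an aromatic ring. It thought the nitrile oxide would start as a high-energy species. It expected the substituents to temper that release slightly.

Now we want numbers, and we fix one convention: unless something else is named, barriers are counted from the separated molecules and given in electronic energy, in the gas phase, at ωB97M-V/def2-TZVP//B3LYP-D3(BJ)/def2-SVP. For this saddle point, the calculation gives a 14.7 kcal/mol barrier in electronic energy above the separated molecules at ωB97M-V/def2-TZVP//B3LYP-D3(BJ)/def2-SVP in the gas phase. On the height of the climb, the blind forecast of 13.0 kcal/mol for the barrier in electronic energy above the separated molecules at ωB97M-V/def2-TZVP//B3LYP-D3(BJ)/def2-SVP in the gas phase came out 1.7 kcal/mol too low, which counts as a hit.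

What do other methods make of the same structures? Keeping the structures of the saddle point and of the minima on both sides as B3LYP-D3(BJ)/def2-SVP gave them, the barrier in electronic energy above the separated molecules in the gas phase is 10.5 kcal/mol at B3LYP-D3(BJ)/def2-SVP, 13.0 kcal/mol at B3LYP-D3(BJ)/def2-TZVP, 13.3 kcal/mol at PBE0-D3(BJ)/def2-TZVP and 14.7 kcal/mol at ωB97M-V/def2-TZVP. We take the method that made the geometries as our reference. Staying with its functional, going from B3LYP-D3(BJ)/def2-SVP to B3LYP-D3(BJ)/def2-TZVP//B3LYP-D3(BJ)/def2-SVP, in electronic energy in the gas phase, raises the barrier, counted from the separated molecules, by 2.5 kcal/mol. With a different functional, going from B3LYP-D3(BJ)/def2-SVP to PBE0-D3(BJ)/def2-TZVP//B3LYP-D3(BJ)/def2-SVP, in electronic energy in the gas phase, raises the barrier, counted from the separated molecules, by 2.8 kcal/mol.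

Last, we put a continuum around the molecules. Going from the gas phase to a conductor-like polarizable continuum model of acetonitrile at B3LYP-D3(BJ)/def2-SVP, in electronic energy, raises the barrier, counted from the separated molecules, by 2.8 kcal/mol. Staying with that solvent, going from the gas phase to the SMD (solvation model based on density) continuum model of acetonitrile at B3LYP-D3(BJ)/def2-SVP, in electronic energy, raises the barrier, counted from the separated molecules, by 2.7 kcal/mol. Switching solvent, going from the gas phase to a conductor-like polarizable continuum model of toluene at B3LYP-D3(BJ)/def2-SVP, in electronic energy, raises the barrier, counted from the separated molecules, by 1.5 kcal/mol. With the second model, going from the gas phase to the SMD (solvation model based on density) continuum model of toluene at B3LYP-D3(BJ)/def2-SVP, in electronic energy, raises the barrier, counted from the separated molecules, by 2.2 kcal/mol.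

Now for where the step leads. The step has a reaction energy that comes to -78.8 kcal/mol in electronic energy between the minima at the two ends of the path at B3LYP-D3(BJ)/def2-SVP in the gas phase. It has a reaction energy that comes to -84.1 kcal/mol in electronic energy between the minima at the two ends of the path at ωB97M-V/def2-TZVP//B3LYP-D3(BJ)/def2-SVP in the gas phase. It also has a reaction energy that comes to -88.7 kcal/mol in electronic energy between the separate, relaxed molecules of the two sides at ωB97M-V/def2-TZVP//B3LYP-D3(BJ)/def2-SVP in the gas phase. The blind forecast of -62.0 kcal/mol for the reaction energy in electronic energy between the separate, relaxed molecules of the two sides at ωB97M-V/def2-TZVP//B3LYP-D3(BJ)/def2-SVP in the gas phase came out 26.7 kcal/mol too high.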